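Notes to self on the addition of `C#[N+][O-]` to `C=C(CO)C(=O)OC`, forecast and then calculation.

On seeing the structures the forecaster thought of a cycloaddition in one kinetic step that would close a five-membered ring with no intermediate. The forecaster reasoned that the carbon end of the three-atom partner should be its more reactive terminus, and that the oxygen end, which it mistook for the softer (oxygen is the harder end), should be the less reactive one. From this it expected the carbon-carbon contact to be the shorter and more advanced of the two new contacts, with the carbon-oxygen contact expected to trail. The forecaster argued that the terminal methylene should be the more electrophilic alkene carbon, but mistook pairing it with oxygen for a mismatch: oxygen is the nucleophilic end of a nitrile oxide, so the polarities match. It reasoned that this supposed mismatch, plus the two groups on the substituted alkene carbon, should push the barrier up somewhat against a plain alkene. The forecaster thought that the ester should still pull the alkene's acceptor orbital down, and that the reaction should stay fairly easy. Both new contacts were expected to be long still at the saddle point, with the alkene carbons expected to be only slightly pyramidalised. The forecaster concluded that the transition state should sit on the early side, as would suit a ring closure expected to release heat.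

Now what the drawing says, so I keep the labels straight. The whole reaction is `[CH:3]#[N+:4][O-:1].COC(=O)[C:2](CO)=[CH2:9]>>COC(=O)[C@:2]1(CO)[CH:3]=[N:4][O:1][CH2:9]1`. For names: partner A is `[CH:3]#[N+:4][O-:1]`, which bears O1, C3 and N4, and partner B is `[CH2:9]=[C:2](CO)C(=O)OC`, which bears C2 and C9. C2 carries both the ester group and the hydroxymethyl group; C9 is the bare methylene end. C3-C2 forms and O1-C9 forms, and the product `COC(=O)[C@:2]1(CO)[CH:3]=[N:4][O:1][CH2:9]1` holds a ring of five atoms, namely C2, C3, N4, O1 and C9. C3-N4 drops to a double bond and C2-C9 drops to a single bond in the drawn product.

On to the optimised saddle point, where the reacting atoms form a ring of five atoms and the ester stands s-trans. Geometry comes up front. The carbon-carbon contact shows a C3-C2 distance of 2.21 Å at the transition state. On that distance, the forecast of 2.25 Å for C3-C2 came out 0.04 Å too long, which counts as a hit. The contact to oxygen shows an O1-C9 distance of 2.21 Å. The forecast of 2.50 Å for O1-C9 came out 0.29 Å too long. For scale, the finished ring has a C3-C2 distance of 1.52 Å at the product end of the path and an O1-C9 distance of 1.45 Å.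

Next question: how far has the bonding come at this geometry? A convention to fix before any such number: bond orders are Wiberg bond orders in the IAO basis and charges are IAO charges, at B3LYP-D3(BJ)/def2-SVP. For the two new bonds, the bond order of C3-C2 at the transition state, 0.28, and that of O1-C9, 0.28, are about the same. The bonds that give way show a C3-N4 bond order of 2.16 at the transition state, a C2-C9 bond order of 1.55 and an N4-O1 bond order of 1.41. Counted as progress, the two forming bonds have made 30% of their change in bond order on average. As for where the saddle point lies on the path, the blind forecast that the transition state would be early holds: the transition state is early.

Then the energies. Convention, once: barriers are counted from the separated molecules; unless something else is named they are given in enthalpy, in the gas phase, at ωB97M-V/def2-TZVP//B3LYP-D3(BJ)/def2-SVP. Splitting the electronic barrier into its parts, bending the partners costs 19.7 kcal/mol of electronic energy to distort partner A into its transition-state shape at B3LYP-D3(BJ)/def2-SVP in the gas phase. The alkene side needs 5.3 kcal/mol of electronic energy to distort partner B into its transition-state shape at B3LYP-D3(BJ)/def2-SVP in the gas phase. Against these stands an electronic interaction energy of -18.2 kcal/mol between the two distorted partners at the transition state at B3LYP-D3(BJ)/def2-SVP in the gas phase. The ring closure as a whole has a reaction energy in enthalpy between the separate, relaxed molecules of the two sides at ωB97M-V/def2-TZVP//B3LYP-D3(BJ)/def2-SVP in the gas phase that comes to -43.0 kcal/mol. The climb to the saddle point comes out as a barrier in enthalpy above the separated molecules at ωB97M-V/def2-TZVP//B3LYP-D3(BJ)/def2-SVP in the gas phase that comes to 11.9 kcal/mol. Set against that number, the blind forecast of 14.0 kcal/mol for the barrier in enthalpy above the separated molecules at ωB97M-V/def2-TZVP//B3LYP-D3(BJ)/def2-SVP in the gas phase came out 2.1 kcal/mol too high.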